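The bonds to be made and broken stand in `[H]/N=[C:8](/N)[C:7](=C)/[N:6]=[N:9]/N>>[H]/N=[C:8](/N)[N:9](N)[N:6]=[C:7]=C`: C8-N9 forms and C8-C7 breaks. A class here gathers steps in which the same bonds change; in this step a carbon-nitrogen bond forms, a carbon-carbon bond breaks, a carbon-nitrogen single bond becomes a double bond and a nitrogen-nitrogen double bond becomes a single bond; its fellow members are steps that start from one molecule, from a public data set, recomputed here. The sorting looks at the changing bonds and at which of them share an atom, at nothing beyond in the molecule; the members hold up to 10 non-hydrogen atoms. The reactant is a single open-chain molecule with no ring as drawn. C8 is the central carbon of an amidine group: it bears an imine nitrogen with its hydrogen, an amino nitrogen, and C7. C7 is an alkene carbon that bears a terminal methylene group through its double bond, and it is also bonded to C8 and N6. N6 has no substituent beyond C7 and its double bond to N9, and N9 bears an amino group, so the chain from C7 outward is a triazene unit. At the saddle point the reacting atoms C8, C7, N6 and N9 form a ring of four atoms. C7-N6 rises to a double bond, and N6-N9 drops to a single bond. New in the product is the amidine group on N9, which now bears C8, N6 and its amino group. C7 now holds double bonds to N6 and to the methylene carbon, a ketenimine unit with N6 as its nitrogen. The two barriers told here count from the minimum at the reactant end of the path; in this class one molecule passes through the saddle point; all at B3LYP-D3(BJ)/def2-SVP in the gas phase, the geometries and harmonic frequencies too. To the electronic barrier is added the change in zero-point energy, the energy that a molecule's vibrations keep even at absolute zero. The electronic barrier of this step, 78.5 kcal/mol, becomes 75.6 kcal/mol with zero-point energy: the correction amounts to -2.9 kcal/mol. Four in five of 31 counted steps of the class show a correction from -2.9 kcal/mol to -1.4 kcal/mol, median -2.1 kcal/mol; this step's correction lies at the lower end of that range. Taking 2.1 kcal/mol off the electronic barrier of each of these steps gave the one with zero-point energy to within 0.8 kcal/mol in at least four cases in five: the margin to keep. 78.5 kcal/mol less 2.1 kcal/mol leaves 76.4 kcal/mol; computed: 75.6 kcal/mol; the gap, 0.8 kcal/mol, lies inside the margin.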